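`OC[C:2]([CH2:1][O:9][CH:6]=[CH2:5])=[CH2:7]>>OC[C:2](=[CH2:1])[CH2:7][CH2:5][CH:6]=[O:9]`

`CC(=O)N(C)[C:2]([CH2:1][O:9][CH:6]=[CH2:5])=[CH2:7]>>CC(=O)N(C)[C:2](=[CH2:1])[CH2:7][CH2:5][CH:6]=[O:9]`

Taken from left to right as drawn, the one reaction is a Claisen-type [3,3]-sigmatropic rearrangement of an allyl vinyl or allyl aryl ether, sulfide or amine and so is the other.

One group is swapped between the two drawings: the hydroxymethyl member carries a hydroxymethyl group on C2, and the acetyl(methyl)amino member carries an acetyl(methyl)amino group on that carbon, joined through its nitrogen. On the left-hand side of each reaction stands an allyl vinyl ether: O9 links C1 of the allyl part to C6 of the vinyl part, C6 is double-bonded to C5, and C2 is double-bonded to C7. On the right-hand side stands an open-chain aldehyde that also carries a terminal alkene. The bond changes are the same in both reactions. C5-C7 forms, a carbon-carbon bond that the left-hand side does not have, and O9-C1 breaks. C6-O9 rises to a double bond, the carbonyl of the aldehyde. C5-C6 drops to a single bond. C1-C2 rises to a double bond, and C2-C7 drops to a single bond. On each side the changed group sits on C2, itself an atom whose bonds change, and next to C1 and C7.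

The same structures, those optimised at B3LYP-D3(BJ)/def2-SVP, are used at both levels; the four reaction energies are electronic energies, computed for the gas phase; two reaction energies within 1.0 kcal/mol of each other are too close to call; otherwise the more negative one is named as the lower; for both members the reaction energy is taken between the reactant and the product, each at its lowest located minimum, right-hand side less left-hand side.

At B3LYP-D3(BJ)/def2-SVP the reaction energy of the hydroxymethyl member is -20.1 kcal/mol and that of the acetyl(methyl)amino member -18.7 kcal/mol: the hydroxymethyl member is lower in reaction energy by 1.4 kcal/mol.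

The reaction energies at ωB97M-V/def2-TZVP are -19.1 kcal/mol (the hydroxymethyl member) and -18.6 kcal/mol (the acetyl(methyl)amino member); the two differ by 0.5 kcal/mol: too close to call.

Subtracting the hydroxymethyl member's reaction energy from the acetyl(methyl)amino member's gives the energy of a formal exchange: the acetyl(methyl)amino member's reaction forwards, the hydroxymethyl member's backwards.

The hydroxymethyl member's reaction energy shifts by +1.0 kcal/mol between B3LYP-D3(BJ)/def2-SVP and ωB97M-V/def2-TZVP; the acetyl(methyl)amino member's shifts by +0.1 kcal/mol: the difference goes from +1.4 kcal/mol to +0.5 kcal/mol, a change of 0.9 kcal/mol.

In this class, where 1,459 pairs of 1,490 reactions are counted, the median sizes are 1.1 kcal/mol for the shift of a reaction energy and 0.7 kcal/mol for the change of a difference; in eight pairs out of ten the change stays at 1.5 kcal/mol or less; of 1,071 pairs with a lower member at B3LYP-D3(BJ)/def2-SVP, that member is still the lower at ωB97M-V/def2-TZVP in 929, the other one in 1, and the call is too close in 141; this pair was itself counted.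

Given a further pair from this class, take the difference at ωB97M-V/def2-TZVP to be its value at B3LYP-D3(BJ)/def2-SVP: within 1.5 kcal/mol of that value eight times out of ten; of the 1,071 ranked pairs the ranking survives in 929; single reaction energies are shifted more, but less than twice as much: 1.1 kcal/mol against 0.7 kcal/mol in the median; what is measured is the change of level, not the error of either level.

The rule, applied to this pair, misses by 0.9 kcal/mol, within the 1.5 kcal/mol allowed; and a ranking is possible at B3LYP-D3(BJ)/def2-SVP (the hydroxymethyl member lower) but not at ωB97M-V/def2-TZVP.

How often such an estimate holds was counted on some computed cases of the class; for further cases it may hold less often.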